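`C[C:9](=[CH2:3])/[CH:6]=[CH:8]/Cl.C[C:5]#[C:4]C#N>>C[C:9]1=[CH:6][C@H:8](Cl)[C:4](C#N)=[C:5](C)[CH2:3]1`

`CC/[CH:8]=[CH:6]/[C:9](C)=[CH2:3].C[C:5]#[C:4]C#N>>CC[C@H:8]1[CH:6]=[C:9](C)[CH2:3][C:5](C)=[C:4]1C#N`

Each of the two reactions drawn here, read from left to right, is a Diels-Alder reaction with an alkyne as the dienophile.

The chloro member and the ethyl member differ in a single group, the substituent on C8: a chlorine atom in the chloro member, an ethyl group in the ethyl member. Everything else in the two drawings is alike. The diene runs through C3, C9, C6 and C8: C3 is a methylene end, C9 carries a methyl group, C6 carries one hydrogen, and C8 carries one hydrogen beside the varied group. The partner in both reactions is an alkyne, with a methyl group on C5 and a cyano group on C4. Two bonds form: C3-C5 and C8-C4. No bond breaks. Within the diene, C3-C9 and C6-C8 drop to single bonds and C9-C6 rises to a double bond; C5-C4 is a triple bond in the alkyne and a double bond in the product. The varied group sits directly on C8, an atom that gains a bond. Each product is a six-membered carbon ring of C3, C9, C6, C8, C4 and C5, with ring double bonds C9-C6 and C5-C4. C3 is a methylene group between these two double bonds, and C8, a stereocentre as drawn, bears a hydrogen and the chlorine atom or the ethyl group.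

The numbers compared are electronic energies in the gas phase; both members' barriers are counted from the separated molecules; at 1.0 kcal/mol or less a gap counts as too close to call; the energies at both levels rest on the geometries optimised at B3LYP-D3(BJ)/def2-SVP. At B3LYP/def2-SVP the barrier is 26.1 kcal/mol for the chloro member and 23.3 kcal/mol for the ethyl member: the ethyl member has the lower barrier, by 2.8 kcal/mol. The chloro member comes to a barrier of 17.0 kcal/mol at B3LYP-D3(BJ)/def2-SVP, the ethyl member to one of 14.5 kcal/mol; the gap is 2.5 kcal/mol, and the lower barrier is the ethyl member's. Between B3LYP/def2-SVP and B3LYP-D3(BJ)/def2-SVP the two barriers move by -9.1 kcal/mol (the chloro member) and -8.8 kcal/mol (the ethyl member); the gap between the two, counted as the ethyl member's barrier less the chloro member's, changes from -2.8 kcal/mol to -2.5 kcal/mol, by 0.3 kcal/mol. With 215 pairs of 239 reactions of this class counted, by size, the median move is 8.9 kcal/mol for a barrier and 0.4 kcal/mol for a gap, and eight gaps of ten move by 1.2 kcal/mol or less; 133 of the pairs have a gap that is called at B3LYP/def2-SVP: at B3LYP-D3(BJ)/def2-SVP the order is kept in 114 of these, turned round in none and too close to call in 19; this pair is one of those counted. If a further pair of this class is in question, the estimate of the gap at B3LYP-D3(BJ)/def2-SVP is the gap at B3LYP/def2-SVP, to within 1.2 kcal/mol in eight cases of ten; the barriers themselves move at least twice as far: 8.9 kcal/mol in the median against 0.4 kcal/mol; none of these numbers says how accurate either level is. This pair's own move of the gap, 0.3 kcal/mol, lies within the 1.2 kcal/mol that covers eight cases of ten; the order of the two holds, with the ethyl member the lower at B3LYP/def2-SVP as at B3LYP-D3(BJ)/def2-SVP.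

How often such an estimate holds was counted on some computed cases of the class; for further cases it may hold less often.

B3LYP-D3(BJ)/def2-SVP puts the barriers too low: on the same geometries ωB97M-V/def2-TZVP gives 24.1 kcal/mol for the chloro member and 22.2 kcal/mol for the ethyl member.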